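At the reactant end of the path, before any bond has started to change, the structures are those on the left of this equation: `[CH:4]#[N+:6][CH2-:7].CCN(C)[C:3]#[N:9]>>CCN(C)[C:3]1=[N:9][CH2:7][N:6]=[CH:4]1`. As drawn, from left to right, this step is a 1,3-dipolar cycloaddition of a nitrile ylide to a nitrile.

The ylide, `[CH:4]#[N+:6][CH2-:7]`, is a chain of three heavy atoms. C4 carries one hydrogen and is joined by a triple bond to N6. N6 bears a formal positive charge and has C7 as its other neighbour. C7 is a methylene carbon with two hydrogens and a formal negative charge. Hydrogen is the sole substituent at either end of this chain.

The nitrile, `CCN(C)[C:3]#[N:9]`, has its triple bond between C3 and N9. N9 is the terminal atom and carries nothing beyond that bond. C3 bears an amino nitrogen as its one substituent, and that nitrogen carries one ethyl and one methyl group. The amino nitrogen, the ethyl group and the methyl group appear unchanged in the product.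

Two bonds form between the two molecules. C4-C3 forms between the hydrogen-bearing end of the ylide and the substituted carbon of the nitrile. C7-N9 forms between the methylene end of the ylide and the terminal nitrogen of the nitrile. No bond breaks as drawn.

The product, `CCN(C)[C:3]1=[N:9][CH2:7][N:6]=[CH:4]1`, holds a five-membered ring. Around that ring the atoms run C3, N9, C7, N6, C4 and back to C3. C3-N9 is drawn as a triple bond on the left and as a double bond on the right. N6 is drawn with a triple bond to C4 on the left and a double bond to C4 on the right. N6-C7 is drawn as a single bond on both sides. The drawn product carries no formal charges. C7 is now a methylene group between N6 and N9, and C4 still carries its one hydrogen. The amino group stays on C3, whose ring neighbours are C4 and N9. So the amino group is the one substituent other than hydrogen at the four atoms where the new bonds form, C4, C3, C7 and N9.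

Energies are electronic, at B3LYP-D3(BJ)/def2-SVP in the gas phase, counted from the complex of the two partners; how far a bond has come means the share made of its change in Wiberg bond order between the path's two ends. 13.3 kcal/mol is the barrier, -63.0 kcal/mol the reaction energy. The saddle point in numbers: C4-C3 2.36 Å (bond order 0.24) and C7-N9 2.34 Å (bond order 0.21). The 32 steps of its class, computed alike, have a median of 23% for how far the two forming bonds have come at the saddle point, and eight of ten lie between 18% and 24%; here it is 21% on the mean: this step lies inside that span. Halved at the median of their reaction energies, -57.0 kcal/mol, these steps show a median of 22% at the saddle points of the more downhill half and of 24% in the other half: in this class the bonds have come less far at the saddle points of the more downhill steps; this step is of the more downhill half. Three classes computed alike, in the order of their median reaction energies, each with that median and with the median of how far the bonds have come at its saddle points: this step's class, 32 steps: -57.0 kcal/mol, 23%; a Claisen-type [3,3]-sigmatropic rearrangement of an allyl vinyl or allyl aryl ether, sulfide or amine, 2,132 steps: -16.3 kcal/mol, 44%; a 1,3-silyl shift of an allylsilane, 146 steps: +4.1 kcal/mol, 51%. A next step of this step's class has 5 points to allow for around the class's median: eight of ten or more of its steps keep within that; less far the more downhill that next step is.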